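Which bonds have to be made, and which have to give up order, between the labelled atoms? Read them off the reaction as drawn: `CC(=O)OC[C:6](=[C:5]=[O:3])[C:10](C)=[O:9].[CH2:4]=[O:7]>>CC(=O)OC[C:6]1=[C:10](C)[O:9][CH2:4][O:7][C:5]1=[O:3]`. The step drawn here, read from left to right, is a [4+2] cycloaddition of an alpha-oxoketene with a carbonyl compound to a 1,3-dioxin-4-one.

Two bonds form, O9-C4 and C5-O7, and each joins one molecule to the other. What are those two molecules? One is the ketene. Its C6 is double-bonded to C5, and C5 is double-bonded to O3, which gives the cumulated chain of a ketene. C6 also carries two substituents: a methylene bearing an acetate ester, and the acetyl carbon C10, which holds a methyl group and the carbonyl oxygen O9. The other molecule is formaldehyde, with C4 as its carbon and O7 as its oxygen. Which end of formaldehyde goes where? As drawn, its carbon C4 takes the acetyl oxygen O9, and its oxygen O7 takes the ketene carbon C5. No bond breaks outright. C4-O7, O9-C10 and C6-C5 each drop to a single bond, and C10-C6 rises to a double bond. What of O3? It stands on C5 as a carbonyl oxygen on both sides of the arrow. The product has a new six-membered ring, running through C6, C10, O9, C4, O7 and C5. In that ring C4 is now a methylene between two oxygens, and C5 bears both O3 and O7.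

Counted from the separated molecules: electronic energies, gas phase, geometries from B3LYP-D3(BJ)/def2-SVP throughout. This step's barrier is 2.7 kcal/mol at B3LYP-D3(BJ)/def2-SVP and 7.0 kcal/mol at ωB97M-V/def2-TZVP: it moves by +4.3 kcal/mol. The class's own record, 70 steps computed alike: a median move of +4.6 kcal/mol, eight of ten from +3.6 kcal/mol to +5.6 kcal/mol: this step lies inside that span. What to allow for on a next step of this class computed alike: 1.0 kcal/mol around the barrier at B3LYP-D3(BJ)/def2-SVP with the class's median added, as in eight of ten or more of these steps. On this step itself 2.7 kcal/mol with the median added gives 7.3 kcal/mol, 0.3 kcal/mol from the 7.0 kcal/mol at ωB97M-V/def2-TZVP: within that allowance; taken as it is, the barrier at B3LYP-D3(BJ)/def2-SVP misses that at ωB97M-V/def2-TZVP by 4.3 kcal/mol; this step is itself among the 70 steps counted.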